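In `C[C@@H:7]1[CH:6]=[C:9](c2ccc(F)cc2)[CH2:5][N:4]=[N:8]1>>C/[CH:7]=[CH:6]/[C:9](c1ccc(F)cc1)=[CH2:5].[N:4]#[N:8]`, which bonds between the labelled atoms have to be made and broken, and what does each reacting atom carry?

As drawn, from left to right, this step is a retro-Diels-Alder loss of dinitrogen from a 3,6-dihydropyridazine to a diene.

C7-N8 and C5-N4 are the two bonds that break. No bond forms between atoms that were unbonded in the reactant, and every other change is a change of order between neighbours that stay bonded.

The reactant `C[C@@H:7]1[CH:6]=[C:9](c2ccc(F)cc2)[CH2:5][N:4]=[N:8]1` is a neutral six-membered ring of four carbons and two nitrogens, read round as C7, C6, C9, C5, N4 and N8. Its two double bonds are C6-C9 and N4-N8. C7 is the stereocentre of the ring: it carries a methyl group and one hydrogen beside its bonds to C6 and N8. C6 carries one hydrogen. C9 carries a para-fluorophenyl group. C5 is a methylene carbon between C9 and N4. N4 and N8 carry neither hydrogen nor substituent. The two bonds that break run from these nitrogens to the saturated ring carbons C5 and C7, which stand on either side of the C6-C9 double bond.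

The step gives two molecules. N4-N8 rises to a triple bond, and these two atoms leave as dinitrogen `N#N`. The four carbons stay in one open chain, the diene `[CH2:5]=[C:9](/[CH:6]=[CH:7]/C)c1ccc(F)cc1`: C7-C6 rises to a double bond, C9-C5 rises to a double bond, and C6-C9 drops to a single bond. C7 is now an alkene carbon bearing the methyl group and one hydrogen, with the new double bond drawn with E geometry. C5 is a terminal methylene end, and C9 bears the para-fluorophenyl group.

Counted from the reactant at its lowest located minimum; in this class one molecule passes through the saddle point; all at B3LYP-D3(BJ)/def2-SVP, geometries and harmonic frequencies too, as an ideal gas at 298.15 K and 1 atm. Added here are the changes in zero-point energy and thermal enthalpy and the entropy term, which is minus the temperature times the change in entropy. The barrier goes from 9.1 kcal/mol in electronic energy to 7.1 kcal/mol in free energy: by -2.0 kcal/mol. One molecule keeps its translation and nearly all its rotation: the entropy term alone comes to -0.5 kcal/mol. 337 reactions counted for the class: a median correction of -1.9 kcal/mol, four in five between -2.3 kcal/mol and -1.3 kcal/mol; here it lies inside that range. A margin of 0.6 kcal/mol around the electronic barrier less 1.9 kcal/mol took in at least four in five of these reactions: keep it for a further reaction. For this reaction the median correction gives 7.2 kcal/mol, the computed barrier 7.1 kcal/mol: a gap of 0.1 kcal/mol, inside the margin.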